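Take nothing on trust, and begin with what is drawn. At the reactant end of the path stand two partners, `COC(=O)C(=[N+]=[N-])S(C)(=O)=O` and `C#CBr`; the whole step, with labels on the reacting atoms, is `COC(=O)[C:9](S(C)(=O)=O)=[N+:1]=[N-:7].Br[C:6]#[CH:4]>>COC(=O)[C@@:9]1(S(C)(=O)=O)[N:1]=[N:7][C:6](Br)=[CH:4]1`. As drawn, from left to right, this step is a 1,3-dipolar cycloaddition of a diazo compound to an alkyne.

Check the drawing atom by atom. C9 carries the ester group and the methylsulfonyl group and is bound to N1, and N1 is bound to N7, the terminal nitrogen. In the other partner C6 bears the bromine, C4 bears the hydrogen, and C4-C6 is drawn as a triple bond. The product `COC(=O)[C@:9]1(S(C)(=O)=O)[CH:4]=[C:6](Br)[N:7]=[N:1]1` holds a five-membered ring. Going round it, one meets C9, N1, N7, C6 and C4. Two bonds form: C9-C4 and N7-C6. C9-N1 drops to a single bond. C4-C6 is drawn as a double bond on the right of the arrow. C6 keeps its bromine, C4 keeps its hydrogen, and C9 keeps both of its groups.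

The drawing gives atoms and bonds; heights and positions on the path come from the calculation, so its terms need stating. Here the level is B3LYP-D3(BJ)/def2-SVP in the gas phase, energies are told in electronic energy and a barrier is measured from the complex of the two partners, save where something else is named. Bond orders are Wiberg bond orders in the IAO basis and charges are IAO charges.

What separates C9 from C4, and N7 from C6, at a point partway up the path? Once 24% of the stretch of the path in which the bonds change lies behind, the electronic energy at B3LYP-D3(BJ)/def2-SVP in the gas phase has come to 22.0 kcal/mol above the complex of the two partners; C9-C4 measures 2.30 Å (bond order 0.21), N7-C6 measures 2.38 Å (0.18).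

Where does the transition state lie? The transition state comes at 32% of the stretch of the path in which the bonds change.

And judged by the bonds themselves, is it early or late? Judged by how far the bond changes have come at the transition state, 27% on average (under 40% early, over 60% late), the transition state is early; the per cent of the stretch says where it lies on the way, which is another measure.

How high is the barrier, at each of the two levels? The calculation gives a 23.0 kcal/mol barrier above the complex of the two partners, in electronic energy at B3LYP-D3(BJ)/def2-SVP in the gas phase, and beside it stands a 26.7 kcal/mol barrier above the complex of the two partners, in electronic energy at ωB97M-V/def2-TZVP//B3LYP-D3(BJ)/def2-SVP in the gas phase.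

Past the transition state, what do C9-C4 and N7-C6 measure, and where is the energy by then? Once 75% of the stretch of the path in which the bonds change lies behind, the electronic energy at B3LYP-D3(BJ)/def2-SVP in the gas phase has come to 8.6 kcal/mol below the complex of the two partners; C9-C4 measures 1.71 Å (bond order 0.88), N7-C6 measures 1.82 Å (0.78).

The path goes on beyond the point at 75% of that stretch: the energy there is still 33.8 kcal/mol above the minimum at the product end of the path. The computed step carries a -42.4 kcal/mol reaction energy between the minima at the two ends of the path, in electronic energy at B3LYP-D3(BJ)/def2-SVP in the gas phase.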